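`CO[CH2:2][CH2:1][Se@@:8](C)=[O:6]`

The ring in which the bonds change at the saddle point has five atoms: C1, C2, H2, O6 and Se8. It can be traced in the labelled reactant `CO[CH2:2][CH2:1][Se@@:8](C)=[O:6]`. Se8 carries a methyl group, the oxygen O6 and the methylene carbon C1. C1 is joined to C2, and C2 bears the methoxy group and the hydrogen H2. The whole step is `CO[CH2:2][CH2:1][Se@@:8](C)=[O:6]>>CO[CH:2]=[CH2:1].C[Se:8][OH:6]`.

Reading across the arrow, five bonds are involved. H2-O6 forms. H2-C2 breaks. C1-Se8 breaks. C2-C1 rises to a double bond. Se8-O6 drops to a single bond. The products are the vinyl ether `[CH2:1]=[CH:2]OC` and the selenium fragment `C[Se:8][OH:6]`, in which O6 now holds the former H2.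

The saddle point and the minima on both sides were optimised at B3LYP-D3(BJ)/def2-SVP in the gas phase. The other levels considered are single points on those geometries. Two questions remain open for this case. How high is the barrier at each of these levels? By how much does the number move when the level is changed?

An energy convention is needed at this point: barriers are counted from the reactant at its lowest located minimum; unless something else is named they are given in electronic energy, in the gas phase, at B3LYP-D3(BJ)/def2-SVP. The calculation gives a barrier of 20.6 kcal/mol in electronic energy above the reactant at its lowest located minimum at B3LYP-D3(BJ)/def2-SVP in the gas phase. Taking the other functionals by name, the calculation then gives a barrier of 27.8 kcal/mol in electronic energy above the reactant at its lowest located minimum at M06-2X/def2-TZVP//B3LYP-D3(BJ)/def2-SVP in the gas phase. Next it yields a barrier of 24.6 kcal/mol in electronic energy above the reactant at its lowest located minimum at PBE0-D3(BJ)/def2-TZVP//B3LYP-D3(BJ)/def2-SVP in the gas phase. The remaining functional yields a barrier of 28.7 kcal/mol in electronic energy above the reactant at its lowest located minimum at ωB97X-D/def2-TZVP//B3LYP-D3(BJ)/def2-SVP in the gas phase.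

The reaction energies form a separate matter, and the question is where the two products stand against the reactant. For the optimisation level the calculation gives a reaction energy of -1.0 kcal/mol in electronic energy between the separate, relaxed molecules of the two sides at B3LYP-D3(BJ)/def2-SVP in the gas phase. The same comparison gives a reaction energy of -2.5 kcal/mol in electronic energy between the separate, relaxed molecules of the two sides at M06-2X/def2-TZVP//B3LYP-D3(BJ)/def2-SVP in the gas phase. It then gives a reaction energy of 2.7 kcal/mol in electronic energy between the separate, relaxed molecules of the two sides at PBE0-D3(BJ)/def2-TZVP//B3LYP-D3(BJ)/def2-SVP in the gas phase. It gives, finally, a reaction energy of -0.7 kcal/mol in electronic energy between the separate, relaxed molecules of the two sides at ωB97X-D/def2-TZVP//B3LYP-D3(BJ)/def2-SVP in the gas phase.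

What is shown concerns these levels and this one saddle point, nothing beyond them. The shifts in the barrier against the level of the geometries are taken in the same order. According to the calculation, going from B3LYP-D3(BJ)/def2-SVP to M06-2X/def2-TZVP//B3LYP-D3(BJ)/def2-SVP, in electronic energy in the gas phase, raises the barrier, counted from the reactant at its lowest located minimum, by 7.2 kcal/mol. Likewise, going from B3LYP-D3(BJ)/def2-SVP to PBE0-D3(BJ)/def2-TZVP//B3LYP-D3(BJ)/def2-SVP, in electronic energy in the gas phase, raises the barrier, counted from the reactant at its lowest located minimum, by 4.0 kcal/mol. For the remaining functional, going from B3LYP-D3(BJ)/def2-SVP to ωB97X-D/def2-TZVP//B3LYP-D3(BJ)/def2-SVP, in electronic energy in the gas phase, raises the barrier, counted from the reactant at its lowest located minimum, by 8.1 kcal/mol.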